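As drawn, the reactant `[H]/N=[C:5](/[N:8]=[N:1]/C)[CH:6]=C` has a central carbon, C5, that carries three groups: an imine nitrogen with its hydrogen, a vinyl group attached through C6, and an azo unit attached through N8. The other azo nitrogen, N1, bears a methyl group. In the product `[H]/N=[C-:5]/[N+:8](=[N:1]/C)[CH:6]=C` the vinyl group stands on N8. The bond C5-C6 breaks and the bond C6-N8 forms, so the vinyl group passes from a carbon to the nitrogen next to it. C5 is left with two neighbours and a formal negative charge, while N8 now has three neighbours and a formal positive charge. The whole change is `[H]/N=[C:5](/[N:8]=[N:1]/C)[CH:6]=C>>[H]/N=[C-:5]/[N+:8](=[N:1]/C)[CH:6]=C`.

A neutral molecule thus becomes a species with separated formal charges, and a carbon-carbon bond is given up on the way. How high is the barrier of such a shift? And how far does the answer depend on the level at which the energy is evaluated, when the structures are left untouched? The convention comes before any energy: the level is B3LYP-D3(BJ)/def2-SVP in the gas phase and the energies are given in electronic energy, unless something else is named; a barrier is counted from the minimum at the reactant end of the path. The saddle point and the minima on both sides were optimised at that level, and the two other levels enter as single points on those structures.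

The shifts are taken in turn, beginning with the level that keeps the basis set of the geometry. According to the calculation, going from B3LYP-D3(BJ)/def2-SVP to B3LYP/def2-SVP//B3LYP-D3(BJ)/def2-SVP, in electronic energy in the gas phase, moves the barrier, counted from the minimum at the reactant end of the path, by 0.5 kcal/mol, which counts as about the same. For the second of the other levels, going from B3LYP-D3(BJ)/def2-SVP to ωB97M-V/def2-TZVP//B3LYP-D3(BJ)/def2-SVP, in electronic energy in the gas phase, raises the barrier, counted from the minimum at the reactant end of the path, by 8.9 kcal/mol.

Only then do the barriers themselves have a place, in the same order of levels: with the saddle point and the minima on both sides kept as optimised at B3LYP-D3(BJ)/def2-SVP, the barrier in electronic energy above the minimum at the reactant end of the path in the gas phase comes to 70.8 kcal/mol at B3LYP-D3(BJ)/def2-SVP, 71.3 kcal/mol at B3LYP/def2-SVP and 79.7 kcal/mol at ωB97M-V/def2-TZVP.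

What remains is the energy of the charge-separated product relative to the reactant. The geometry's own level gives a reaction energy of 47.1 kcal/mol in electronic energy between the minima at the two ends of the path at B3LYP-D3(BJ)/def2-SVP in the gas phase. The first single point yields a reaction energy of 47.7 kcal/mol in electronic energy between the minima at the two ends of the path at B3LYP/def2-SVP//B3LYP-D3(BJ)/def2-SVP in the gas phase. The last of the three levels returns a reaction energy of 55.1 kcal/mol in electronic energy between the minima at the two ends of the path at ωB97M-V/def2-TZVP//B3LYP-D3(BJ)/def2-SVP in the gas phase.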